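What sits on the atoms that react? The drawing answers that before any calculation does: `COc1ccc([C:9]2=[CH:1][CH2:5]C[CH2:4]2)cc1>>COc1ccc([C:9]2=[CH:4]C[CH:5]=[CH:1]2)cc1.[H][H]`. C5 carries H5 and C4 carries H4, and these two carbons are joined through one unlabelled methylene carbon in a five-membered ring. Two bonds break, H5-C5 and C4-H4, and one forms, H5-H4. The two hydrogens leave as `[H][H]`. On its other side C5 is bonded to C1, which bears one hydrogen. On its other side C4 is bonded to C9, which bears the aryl group. The carbon ring that remains is `COc1ccc([C:9]2=[CH:4]C[CH:5]=[CH:1]2)cc1`. As drawn, C5-C1 rises to a double bond, C9-C4 rises to a double bond and C1-C9 drops to a single bond.

What differs from member to member? Only the group on C9. The 4-methoxyphenyl member is `COc1ccc([C:9]2=[CH:1][CH2:5]C[CH2:4]2)cc1`, with its methoxy group three bonds from the aryl carbon bonded to C9. The 2-methoxyphenyl member is `COc1ccccc1C1=CCCC1`, with the methoxy group one bond from that aryl carbon. The 4-(methoxycarbonyl)phenyl member is `COC(=O)c1ccc(C2=CCCC2)cc1`, with an ester group three bonds from it. The 3-methoxyphenyl member is `COc1cccc(C2=CCCC2)c1`, with the methoxy group two bonds from it. Three members therefore carry the same group in three places, and one carries another group in the place of the 4-methoxyphenyl member's. The reacting ring atoms are the same in all four.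

What might one anticipate from these drawings alone? The forecaster reasoned that the groups would act mainly through conjugation with the forming diene. It reasoned that any twist of the aryl ring out of plane would cost energy at the transition state. The forecaster expected the lowest barrier for the 4-methoxyphenyl member because its methoxy group should feed electron density toward C9 and impose no twist. The forecaster expected the 4-(methoxycarbonyl)phenyl member next because its extended conjugated system should still help the transition state somewhat. The 3-methoxyphenyl member was expected to come third because its methoxy group could not conjugate with C9. The forecaster expected the highest barrier for the 2-methoxyphenyl member because its group should force the aryl ring to twist away from the five-membered ring.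

Any ranking needs its terms fixed before it can be tested: the level is ωB97M-V/def2-TZVP//B3LYP-D3(BJ)/def2-SVP in the gas phase and the energies are given in electronic energy, unless something else is named; a barrier is counted from the reactant at its lowest located minimum. With those terms in place, what has to be known is the height of each barrier.

The blind forecast that the barriers would rise in the order the 4-methoxyphenyl member, the 4-(methoxycarbonyl)phenyl member, the 3-methoxyphenyl member and the 2-methoxyphenyl member stays open: the calculation does not settle it: in rising order of the barrier in electronic energy above the reactant at its lowest located minimum at ωB97M-V/def2-TZVP//B3LYP-D3(BJ)/def2-SVP in the gas phase: the 2-methoxyphenyl member, 64.5 kcal/mol, and the 4-(methoxycarbonyl)phenyl member, 64.5 kcal/mol, and the 3-methoxyphenyl member, 64.6 kcal/mol, and the 4-methoxyphenyl member, 64.7 kcal/mol, about the same.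

How wide is the window that holds them? The four barriers lie within a range of 0.2 kcal/mol between the lowest and the highest value of the barrier in electronic energy above the reactant at its lowest located minimum at ωB97M-V/def2-TZVP//B3LYP-D3(BJ)/def2-SVP in the gas phase in the series.

A sceptic then asks whether the energy of the overall change separates the members any more clearly. In rising order of the reaction energy in electronic energy between the separate, relaxed molecules of the two sides at ωB97M-V/def2-TZVP//B3LYP-D3(BJ)/def2-SVP in the gas phase: the 3-methoxyphenyl member, 33.0 kcal/mol, and the 4-methoxyphenyl member, 33.1 kcal/mol, and the 2-methoxyphenyl member, 33.2 kcal/mol, and the 4-(methoxycarbonyl)phenyl member, 33.2 kcal/mol, about the same.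

That leaves the saddle point itself, and the yardstick comes before any look at it: the bond orders are of Wiberg's kind, in the IAO basis and the charges are IAO charges, at B3LYP-D3(BJ)/def2-SVP. How far have the three bonds moved in the 4-methoxyphenyl member? Its optimised structure has lengths of 0.99 Å for H5-H4 and 1.59 Å for H5-C5 and 1.56 Å for C4-H4 at the transition state of the 4-methoxyphenyl member. H5-C5 and C4-H4 are about equally far along at the transition state of the 4-methoxyphenyl member.

The 2-methoxyphenyl member is the one to check next, with its group one bond from the aryl carbon bonded to C9. Its saddle point shows lengths of 0.99 Å for H5-H4 and 1.59 Å for H5-C5 and 1.56 Å for C4-H4 at the transition state of the 2-methoxyphenyl member. H5-C5 and C4-H4 are about equally far along at the transition state of the 2-methoxyphenyl member.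

Does exchanging the methoxy group for the ester group alter this geometry? The optimised structure with the ester group has lengths of 0.98 Å for H5-H4 and 1.59 Å for H5-C5 and 1.56 Å for C4-H4 at the transition state of the 4-(methoxycarbonyl)phenyl member. The one remaining structure has lengths of 0.99 Å for H5-H4 and 1.59 Å for H5-C5 and 1.56 Å for C4-H4 at the transition state of the 3-methoxyphenyl member. Placed along the path, the transition state is central in all four members.

One more quantity can be asked about, atom by atom. Does the group on the aryl ring leave a mark on C4, the reacting carbon bonded to C9? The computed structures give C4 with a charge of -0.17 e at the transition state of the 4-methoxyphenyl member and C4 with a charge of -0.15 e at the transition state of the 2-methoxyphenyl member. Beside these stand C4 with a charge of -0.16 e at the transition state of the 4-(methoxycarbonyl)phenyl member and C4 with a charge of -0.16 e at the transition state of the 3-methoxyphenyl member.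

The same question goes to C5, the reacting carbon bonded to C1. Here the calculation has C5 with a charge of -0.15 e at the transition state of the 4-methoxyphenyl member and C5 with a charge of -0.16 e at the transition state of the 2-methoxyphenyl member. The other two structures carry C5 with a charge of -0.15 e at the transition state of the 4-(methoxycarbonyl)phenyl member and C5 with a charge of -0.15 e at the transition state of the 3-methoxyphenyl member.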